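`CC[C@@:7]1(c2cc(F)cc(F)c2)[CH2:5][C:4](=O)[O:8]1>>CC[C:7](c1cc(F)cc(F)c1)=[CH2:5].O=[C:4]=[O:8]`

`CC[C@@:7]1(c2ccccc2Cl)[CH2:5][C:4](=O)[O:8]1>>CC[C:7](c1ccccc1Cl)=[CH2:5].O=[C:4]=[O:8]`

The pair shown is made of two reactions of a single class: from left to right as drawn, a loss of carbon dioxide from a beta-lactone ([2+2] cycloreversion to an alkene) each time.

The reacting core is the same in the 3,5-difluorophenyl member and the 2-chlorophenyl member. On the left-hand side of each stands one molecule with a four-membered ring of C7, C5, C4 and O8. C7 is joined to C5 and O8, C4 is joined to C5 and O8, and C4 also carries a carbonyl oxygen outside the ring. C5 is a ring methylene, and C7 bears an ethyl group and an aryl group. On the right-hand side of each stand two molecules, an alkene and carbon dioxide, and the ring is gone. C5-C4 breaks and C7-O8 breaks. C5-C7 rises to a double bond, with C5 now a methylene end. O8-C4 rises to a double bond, and C4 ends up holding O8 and the carbonyl oxygen as carbon dioxide.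

The one group changed from member to member is the aryl group. In the 3,5-difluorophenyl member it is a phenyl ring with fluorine on both positions meta to C7. In the 2-chlorophenyl member it is a phenyl ring with chlorine on one position ortho to C7. On both sides this group sits directly on C7, an atom whose bonds change, and on the right-hand side C7 is an alkene carbon. The halogens stand further off, on the aryl ring.

Reaction energies are ranked with their signs, the more negative being the lower, and not ranked at 1.0 kcal/mol or less apart; the structures of reactants and products were optimised once, in the gas phase, and both media use them; the reaction energies compared are electronic ones, from the single level B3LYP-D3(BJ)/def2-SVP; either member's reaction energy is a difference between the separate, relaxed molecules of the two sides: right-hand side less left-hand side.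

In the gas phase, -7.7 kcal/mol is computed as the reaction energy of the 3,5-difluorophenyl member, -5.0 kcal/mol as that of the 2-chlorophenyl member, so that the 3,5-difluorophenyl member lies 2.7 kcal/mol lower.

Taken in a conductor-like polarizable continuum model of toluene, the reaction energy is -6.3 kcal/mol in the 3,5-difluorophenyl member's case and -3.9 kcal/mol in the 2-chlorophenyl member's, so that the 3,5-difluorophenyl member lies 2.4 kcal/mol lower.

The difference, the 2-chlorophenyl member's reaction energy less the 3,5-difluorophenyl member's, is itself a reaction energy: that of a formal exchange, the 2-chlorophenyl member's reaction run forwards and the 3,5-difluorophenyl member's run backwards.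

As the medium changes, the 3,5-difluorophenyl member's reaction energy shifts by +1.4 kcal/mol, the 2-chlorophenyl member's by +1.1 kcal/mol; the difference was +2.7 kcal/mol and becomes +2.4 kcal/mol: a change of 0.3 kcal/mol.

Within the class (196 counted pairs from 106 reactions), the median shift of a reaction energy is 1.4 kcal/mol in size, the median change of a difference 0.3 kcal/mol; eight in ten differences change by 0.5 kcal/mol or less; of 140 pairs with a lower member in the gas phase, that member is still the lower in the conductor-like model of toluene in 133, the other one in none, and the call is too close in 7; this pair is part of that count.

Looking ahead to the next pair of this class, the difference in the gas phase serves as the estimate in the conductor-like model of toluene, to within 0.5 kcal/mol eight times out of ten; of the 140 ranked pairs the ranking survives in 133; for a single reaction energy the median shift is 1.4 kcal/mol, two times the difference's 0.3 kcal/mol or more; what is measured is the change of medium, not the error of the continuum model.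

Held against that rule, this pair's difference changes by 0.3 kcal/mol, within the rule's 0.5 kcal/mol; the 3,5-difluorophenyl member stays the lower member, in the gas phase and in the conductor-like model of toluene.

How often such an estimate holds was counted on some computed cases of the class; for further cases it may hold less often.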